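`CC(C)/[CH:1]=[S+:5]/[O-:8].C[C:2]#[C:3]CC#N`

One group is swapped and nothing else: the group on C1 is isopropyl in one member of this pair and 3-chlorophenyl in the other. The isopropyl member is drawn as `CC(C)/[CH:1]=[S+:5]/[O-:8].C[C:2]#[C:3]CC#N>>CC(C)[C@@H:1]1[S:5][O:8][C:2](C)=[C:3]1CC#N`, and the 3-chlorophenyl member as `Clc1cccc(/[CH:1]=[S+:5]/[O-:8])c1.C[C:2]#[C:3]CC#N>>C[C:2]1=[C:3](CC#N)[C@@H:1](c2cccc(Cl)c2)[S:5][O:8]1`. The molecule carrying the triple bond, with a methyl group on C2 and a cyanomethyl group on C3, is the same in both: `CC#CCC#N`.

Where does the swapped group sit? The drawings settle that much. It stands directly on a reacting atom: C1 is bonded to S5 in the starting molecule and bonds to C3 in the product. The other new bond, O8-C2, forms at the oxygen end, and O8 is reached from C1 through S5. C1-C3 and O8-C2 close a ring of five atoms in the product: C1, C3, C2, O8 and S5. C1-S5 drops to a single bond, and C2-C3 drops from a triple to a double bond.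

A sceptic has to settle three things. Does a swap on a reacting atom alter the barrier at all, and in which direction? If it does, what do the two transition states look like, bond by bond? And where does each step end?

The barrier comes first, and its terms come with it: what follows is electronic energy at ωB97M-V/def2-TZVP on geometries from B3LYP-D3(BJ)/def2-SVP in the gas phase, with each barrier counted from the separated molecules, wherever nothing else is named. On the barrier itself, from the isopropyl member to the 3-chlorophenyl member the barrier in electronic energy above the separated molecules at ωB97M-V/def2-TZVP//B3LYP-D3(BJ)/def2-SVP in the gas phase goes down by 3.6 kcal/mol, from 21.3 kcal/mol to 17.7 kcal/mol.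

That is a statement about heights alone. What do the two saddle points look like? The terms for bonds and charges have to be fixed here: the bond orders are of Wiberg's kind, in the IAO basis and the charges are IAO charges, at B3LYP-D3(BJ)/def2-SVP. Along the path, the transition state is early in both members.

The place to start is the swapped group. What charge stands on C1, the atom that carries it, and on C3, the atom it is bonding to? Then the other end: what charge stands on O8 and on C2? How far have the forming bonds come on average, and how evenly? The two members are about the same in the mean share of their change in bond order that the two forming bonds have made, the charge on C1, the charge on O8, the charge on C3, the charge on C2 and the synchronicity, all at the transition state.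

Where does each step end, counted from the separate molecules? The reaction energy in electronic energy between the separate, relaxed molecules of the two sides at ωB97M-V/def2-TZVP//B3LYP-D3(BJ)/def2-SVP in the gas phase for the isopropyl member, -55.3 kcal/mol, and that for the 3-chlorophenyl member, -55.8 kcal/mol, are about the same.

One question remains: what do the same two barriers come to on the method that produced the geometries? The barrier in electronic energy above the separated molecules at B3LYP-D3(BJ)/def2-SVP in the gas phase for the isopropyl member, 10.9 kcal/mol, is higher than that for the 3-chlorophenyl member, 8.0 kcal/mol.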